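`Cl[C:6]1=[CH:5][CH:9]=[CH:7]C1.N#C[CH:1]=[CH2:4]`

Let us draw the ring of atoms in which the bonds change: C1, C4, C7, C9, C5, C6, and back to C1. At the saddle point these reacting atoms form a ring of six atoms, and the approach is endo. Four of them belong to the chlorinated diene `Cl[C:6]1=[CH:5][CH:9]=[CH:7]C1`, where C6 carries the chlorine and C7 is the other end of the diene. The remaining pair, C1 and C4, belongs to `N#C[CH:1]=[CH2:4]`, where C1 bears the cyano group and C4 is the methylene end.

Now we read the product, `N#C[C@@H:1]1[C@@:6]2(Cl)C[C@H:7]([CH:9]=[CH:5]2)[CH2:4]1`. C6-C1 forms, and C7-C4 forms. C5-C9 rises to a double bond. C6-C5 drops to a single bond, C9-C7 drops to a single bond, and C1-C4 drops to a single bond. The carbon with the chlorine is thus joined to the carbon with the cyano group, and the product is bicyclic.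

The saddle point and the minima on both sides are optimised at B3LYP-D3(BJ)/def2-SVP in the gas phase; every other level we write on the board is a single point on those structures. What do we want to know? How high is the barrier at the level of the structures? What do the other levels say for this same saddle point? By how much does each stand apart from the first?

Here we need a convention for the energies: unless something else is named, an energy here is an electronic energy at B3LYP-D3(BJ)/def2-SVP in the gas phase, and a barrier is counted from the separated molecules.

For the barriers, one line across the board: keeping the structures of the saddle point and of the minima on both sides as B3LYP-D3(BJ)/def2-SVP gave them, the barrier in electronic energy above the separated molecules in the gas phase is 8.7 kcal/mol at B3LYP-D3(BJ)/def2-SVP, 18.0 kcal/mol at B3LYP/6-31G(d), 8.4 kcal/mol at B3LYP-D3(BJ)/6-31G(d), 12.2 kcal/mol at B3LYP-D3(BJ)/def2-TZVP, 13.8 kcal/mol at M06-2X/def2-TZVP and 8.7 kcal/mol at PBE0-D3(BJ)/def2-TZVP.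

The reaction energies get a paragraph of their own. At the level of the structures we write a reaction energy of -28.6 kcal/mol in electronic energy between the separate, relaxed molecules of the two sides at B3LYP-D3(BJ)/def2-SVP in the gas phase. Next to it stands a reaction energy of -20.7 kcal/mol in electronic energy between the separate, relaxed molecules of the two sides at B3LYP/6-31G(d)//B3LYP-D3(BJ)/def2-SVP in the gas phase. Beside that we have a reaction energy of -29.5 kcal/mol in electronic energy between the separate, relaxed molecules of the two sides at B3LYP-D3(BJ)/6-31G(d)//B3LYP-D3(BJ)/def2-SVP in the gas phase. Then comes a reaction energy of -22.2 kcal/mol in electronic energy between the separate, relaxed molecules of the two sides at B3LYP-D3(BJ)/def2-TZVP//B3LYP-D3(BJ)/def2-SVP in the gas phase. The next entry is a reaction energy of -28.7 kcal/mol in electronic energy between the separate, relaxed molecules of the two sides at M06-2X/def2-TZVP//B3LYP-D3(BJ)/def2-SVP in the gas phase. The row closes with a reaction energy of -33.3 kcal/mol in electronic energy between the separate, relaxed molecules of the two sides at PBE0-D3(BJ)/def2-TZVP//B3LYP-D3(BJ)/def2-SVP in the gas phase.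

Now the shifts of the barrier, in the same order of levels. In electronic energy in the gas phase, the change from B3LYP-D3(BJ)/def2-SVP to B3LYP/6-31G(d)//B3LYP-D3(BJ)/def2-SVP raises the barrier, counted from the separated molecules, by 9.3 kcal/mol. In electronic energy in the gas phase, the change from B3LYP-D3(BJ)/def2-SVP to B3LYP-D3(BJ)/6-31G(d)//B3LYP-D3(BJ)/def2-SVP moves the barrier, counted from the separated molecules, by 0.2 kcal/mol, which counts as about the same. In electronic energy in the gas phase, the change from B3LYP-D3(BJ)/def2-SVP to B3LYP-D3(BJ)/def2-TZVP//B3LYP-D3(BJ)/def2-SVP raises the barrier, counted from the separated molecules, by 3.5 kcal/mol. In electronic energy in the gas phase, the change from B3LYP-D3(BJ)/def2-SVP to M06-2X/def2-TZVP//B3LYP-D3(BJ)/def2-SVP raises the barrier, counted from the separated molecules, by 5.1 kcal/mol. In electronic energy in the gas phase, the change from B3LYP-D3(BJ)/def2-SVP to PBE0-D3(BJ)/def2-TZVP//B3LYP-D3(BJ)/def2-SVP moves the barrier, counted from the separated molecules, by 0.0 kcal/mol, which counts as about the same.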